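`O=S(c1ccc(cc1)F)([NH:2][CH:6]1[CH2:1][CH2:7][N:5]([CH2:3][CH2:4]1)C(=O)CC)=O`

Start at the fluorine on the aromatic ring. Opposite it on that ring sits a sulfonyl group, whose sulfur is bonded to N2, and N2 is bonded to C6 of a piperidine ring. Across this ring from C6 lies N5, which carries the propanoyl group. The energies and coordinates were computed with OrbMol v2, which is a neural network potential. The moving atoms are C7-C1-C6-C4-C3-N5, the whole saturated ring. No bond forms or breaks: this is a piperidine ring passing out of its chair.

The forecaster saw N5 as a flattened amide nitrogen, its lone pair delocalised into the propanoyl carbonyl, and reasoned that this removed torsional strain and loosened the ring relative to cyclohexane. The half-chair-like transition state could place its flattest stretch around N5, so the barrier was put slightly below the carbocyclic value. The sulfonamide on C6 was expected to stay roughly equatorial along the path and add little cost, with perhaps some eclipsing if C6 lay in the flattened section. The fluorophenyl ring was judged too remote to matter. The twist-boat was taken to retain some eclipsing and to lie above the chair by a little less than in cyclohexane, the flattened nitrogen easing the strain. A contact between the hydrogen on N2 and the amide oxygen was allowed only a weak stabilisation, as the carbonyl pointed outward.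

From the chair the ring moves to a twist-boat. The chair is the one in which N2 on C6 is equatorial. How high is the way out of the chair? Numbers mean gas-phase electronic energy, measured from the starting minimum, where nothing else is named. The path crosses a barrier of 7.7 kcal/mol in electronic energy. A single initial conformer lies behind the barrier. The same crossing costs a barrier of 7.6 kcal/mol in free energy at 298 K, low modes treated after Grimme. The potential was fitted to ωB97M-V with def2-TZVPD. The end lies 5.1 kcal/mol above the start in electronic energy. In free energy at 298 K the end lies at 4.7 kcal/mol against the start. The calculation also gives 2.6 kcal/mol in electronic energy for the reverse step. The total pucker of the ring moves from 0.56 Å through 0.60 Å at the saddle to 0.76 Å. At the transition state the sum of the three bond angles at N5 comes to 360°; it is about 360° in the chair and about 360° in the twist-boat.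

The forecast of 9.5 kcal/mol for the barrier in electronic energy lay 1.8 kcal/mol too high. The guess of 4.5 kcal/mol for the end minus the start in electronic energy lay 0.6 kcal/mol too low. This is the first leg of a ring inversion; the way on to the other chair was not computed.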